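`CO[C:3]1=[CH:5][C:8](=O)[C@@H:7]1C1OCCO1`

I start with the drawing and stay with it. C3 carries a methoxy group. C7 carries one hydrogen and a dioxolanyl group, joined through the carbon between that ring's two oxygens. C8 is a carbonyl carbon. C5 carries one hydrogen and stands between C3 and C8. These four carbons make a four-membered ring, and C3 and C5 share its one carbon-carbon double bond. So the methoxy oxygen sits on one end of that double bond, and the carbonyl sits next to the other end. C7 is the one saturated ring carbon, and it is a stereocentre as drawn.

Now the reaction itself: `CO[C:3]1=[CH:5][C:8](=O)[C@@H:7]1C1OCCO1>>CO/[C:3]([CH:5]=[C:8]=O)=[CH:7]\C1OCCO1`.

As drawn, from left to right, this step is an electrocyclic ring opening of a cyclobutenone to a vinylketene.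

I read off the bonds. C8-C7 breaks, and it is the only bond on the list that breaks. C8-C5 rises to a double bond, which gives the ketene unit. C3-C7 rises to a double bond. C5-C3 drops to a single bond. So the ring is gone and an open chain stands in its place. The methoxy group stays on C3, and the dioxolanyl group stays on C7.

What should the path look like, judged from the structures alone? The forecaster reasoned that the breaking of C8-C7 would go together with the turning of the groups on C7. It reasoned that the pi system would reorganize in that same motion. That should give one concerted passage through a single transition state. The forecaster expected the methoxy group to stabilize the reactant through conjugation with the carbonyl. That stabilization should be partly lost at the transition state, so the methoxy group should raise the barrier. The forecaster mistakenly thought the oxygens of the dioxolanyl group could donate into the breaking bond and so lower the barrier somewhat; in fact a saturated carbon separates them from C7 and blocks that conjugation. The forecaster judged a figure for the barrier from these effects. The forecaster reasoned that the conjugated vinylketene would lie below the reactant, so the transition state would be central.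

I turn to the calculation now and walk the path from the reactant end. What follows is electronic energy at B3LYP-D3(BJ)/def2-SVP in the gas phase wherever nothing else is named, with each barrier counted from the minimum at the reactant end of the path. The bond orders are of Wiberg's kind, in the IAO basis. The ring bond is the thing to look at, and I take it at a point on the climb. At 50% of the stretch of the path in which the bonds change the electronic energy at B3LYP-D3(BJ)/def2-SVP in the gas phase is 23.5 kcal/mol above the minimum at the reactant end of the path, with C8-C7 at 2.07 Å (bond order 0.51). Where does that bond stand in its own change? C8-C7 is half changed at 53% of the stretch of the path in which the bonds change.

I commit to that and move to the top. Where is the saddle point? The transition state comes at 61% of that stretch. The blind forecast that the transition state would be central does not hold: judged by how far the bond changes have come, the transition state is late.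

How high is it? The calculation gives a barrier of 24.7 kcal/mol in electronic energy above the minimum at the reactant end of the path at B3LYP-D3(BJ)/def2-SVP in the gas phase. Beside it stands a barrier of 27.6 kcal/mol in electronic energy above the minimum at the reactant end of the path at ωB97M-V/def2-TZVP//B3LYP-D3(BJ)/def2-SVP in the gas phase. On the height of the climb, the blind forecast of 28.0 kcal/mol for the barrier in electronic energy above the minimum at the reactant end of the path at B3LYP-D3(BJ)/def2-SVP in the gas phase lies 3.3 kcal/mol over the calculated value.

And the shape of the path? The blind forecast that the path would run in one stage holds: the path has a single stage.

One thing is left, the far side of the saddle point. I go back to the ring bond and read it there. At 74% of the stretch of the path in which the bonds change the electronic energy at B3LYP-D3(BJ)/def2-SVP in the gas phase is 23.2 kcal/mol above the minimum at the reactant end of the path, with C8-C7 at 2.32 Å (bond order 0.23). The point at 74% of that stretch is not the path's end: its energy stands 15.2 kcal/mol above the minimum at the product end of the path. The step carries an 8.0 kcal/mol reaction energy in electronic energy between the minima at the two ends of the path at B3LYP-D3(BJ)/def2-SVP in the gas phase. The blind forecast that the vinylketene would lie below the reactant does not hold for these minima at this level.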